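`[Pd+:4](<-[OH:5][B-:1](O)([c:6]1sccc1)O)(<-[P:2](c1ccccc1)(c1ccccc1)c1ccccc1)[c:3]1cc(OC)cc(OC)c1N(CC)c1nc(C)cc(n1)C`

We begin with two aryl groups on the board: a phenyl ring bound through C3 to Pd4, and a thienyl ring bound through C6 to B1.

`[Pd+:4](<-[OH:5][B-:1](O)([c:6]1sccc1)O)(<-[P:2](c1ccccc1)(c1ccccc1)c1ccccc1)[c:3]1cc(OC)cc(OC)c1N(CC)c1nc(C)cc(n1)C>>[Pd:4](<-[P:2](c1ccccc1)(c1ccccc1)c1ccccc1)([c:3]1c(N(CC)c2nc(C)cc(n2)C)c(cc(OC)c1)OC)([c:6]1sccc1)<-[OH:5][B:1](O)O`

What happens here is the transmetalation of an aryl boronate to palladium. We read the phenyl ring first: it carries two methoxy groups, and next to C3 sits a nitrogen bearing an ethyl group and a dimethylpyrimidine ring. A neural network potential named OrbMol v2 produced the geometries and energies. Around boron we see two hydroxy groups and O5, and O5 also bonds to Pd4, linking the two centres. Pd4 carries triphenylphosphine through P2. Where does the thienyl ring sit before anything moves? At the start C6 is bound to B1 and already reaches the fourth site on Pd4. Which group travels? C6 leaves B1 for Pd4. Only this step of the coupling was computed, starting from the bound boronate.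

We now write our questions on the board. How far apart do C6 and Pd4 stand along the way? How long does C6-B1 get by the top? What happens to the shape at B1 and to B1-O5? Do the bonds from Pd4 to P2 and O5 respond? Which atom stands across from which at the top? What does the crossing cost?

We take the travelling carbon first. At the outset Pd4-C6 is 2.52 Å, at the top 2.13 Å, at the finish 2.04 Å. At the outset C6-B1 is 1.66 Å, at the top 2.02 Å. Next we turn to boron. The sum of the three oxygen-boron-oxygen angles at B1 goes from 330° at the outset to 345° at the top and to 360° at the finish. At the top B1-O5 measures 1.48 Å; it is 1.53 Å at the outset and 1.40 Å at the finish. Then we check the remaining bonds at the metal. Pd4-P2 is 2.25 Å at the outset, 2.30 Å at the top and 2.35 Å at the finish. Pd4-O5 is 2.14 Å at the outset and 2.18 Å at the top. The potential was trained to match ωB97M-V/def2-TZVPD. We sketch the arrangement around the metal next. At the top C6 stands opposite P2, and O5 opposite C3.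

Finally, we put energies beside these shapes. Values are gas-phase electronic energy, measured from the starting form. The path crosses a saddle point 8.0 kcal/mol above the start. The barrier rests on one initial conformer. Counted from the start, the final form is 9.6 kcal/mol lower. The final form then faces a return barrier of 17.6 kcal/mol.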